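How does this azide become the tetrazole, `C/[N:2]=[C:8](\c1ccc(-c2cc(F)cc(F)c2)cc1)[N:9]=[N+:3]=[N-:5]>>C[n:2]1[c:8](-c2ccc(-c3cc(F)cc(F)c3)cc2)[n:9][n:3][n:5]1`, and how far does the barrier of that step differ from one surrounding to the next?

N2-N5 is the one bond that has to be made, and as drawn no bond has to be broken outright. The rest of the job is a reshuffling of bond order around that new link, at N2-C8, C8-N9, N9-N3 and N3-N5. To see how that comes about, take the reactant atom by atom. N2 carries the methyl group and is joined by a double bond to C8. C8 carries the aryl group, a benzene ring linked at its opposite position to a second benzene ring with two fluorine atoms. The third neighbour of C8 is N9, and N9 opens the azide chain that runs on through N3 to N5. As drawn, N3 bears a formal positive charge, N5 bears a formal negative charge, and N2 keeps a lone pair.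

Now count along the skeleton: N2, C8, N9, N3, N5. That makes five atoms, and N5 is the open end of the chain, so joining N5 to N2 closes a five-membered ring. Next, compare the two sides of the arrow. In a Kekulé drawing of the product, N2-C8 and N9-N3 drop to single bonds and C8-N9 rises to a double bond, while N3-N5 is a bond of the ring. N2 still carries the methyl group, C8 still carries the aryl group, and the formal charges are gone. Nothing leaves and nothing comes in: reactant and product are isomers, and the ring closes inside one molecule. So the question comes down to the height of the barrier between these two structures.

No structure was relaxed in a solvent: each number there rests on single points at the gas-phase geometries and is set against the gas phase; energies are electronic, at B3LYP-D3(BJ)/def2-SVP, the barrier counted from the minimum at the reactant end of the path; 0.5 kcal/mol or less counts as about the same. The calculation gives this ring closure a barrier of 13.0 kcal/mol in the gas phase. In acetonitrile the conductor-like model lowers the barrier by 0.5 kcal/mol and SMD lowers it by 1.2 kcal/mol: the first counts as about the same as in the gas phase. In toluene the conductor-like model lowers the barrier by 0.2 kcal/mol and SMD lowers it by 0.9 kcal/mol: the first counts as about the same as in the gas phase. In the conductor-like model the barrier comes out about the same in acetonitrile and in toluene: 0.3 kcal/mol apart. The charges are IAO charges. The labelled atoms are N2, the nitrogen bearing the methyl group, C8, the carbon bearing the aryl group, and N9, N3 and N5, the three nitrogens of the azide chain; at them N2-N5 forms and the orders of C8-N9, N2-C8, N9-N3 and N3-N5 change. Signs aside, the labelled atoms bear 0.24 e less charge at the transition state than at the reactant end of the path. Of every 100 steps computed alike whose labelled atoms bear over 0.10 e less charge, signs aside, at the transition state, acetonitrile in the conductor-like model lowers the barrier in 31, leaves it about the same in 36 and raises it in 33: this step is one of the 36 with about the same barrier; in SMD acetonitrile lowers this step's barrier.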